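Before anything is claimed, what do the drawings themselves say? In `CO[CH:6]=[C:9]=O` a methoxy group and one hydrogen sit on C6, and C6 is joined by a double bond to C9, the central carbon of a ketene. In `CC(C)C=[C:4]=[O:8]` the central ketene carbon is C4 and its oxygen is O8, while the other neighbour of C4 carries one hydrogen and an isopropyl group. Each partner brings two reacting atoms: C6 and C9 from the methoxy ketene, C4 and O8 from the other. All three drawings are neutral. The product as drawn, `CO[C@H:6]1[C:9](=O)[O:8]/[C:4]1=C\C(C)C`, holds a four-membered ring. Its ring atoms are C6, C9, O8 and C4. C6 keeps the methoxy group, C9 keeps its own carbonyl oxygen, and C4 carries a double bond out of the ring to the carbon with the isopropyl group. Two bonds form, C6-C4 and C9-O8. C6-C9 drops to a single bond, and C4-O8 drops to a single bond.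

As drawn, from left to right, this step is a [2+2] cycloaddition of two ketenes to a 4-alkylidene beta-lactone (the diketene type).

What should one expect from the drawings alone? From the structures the forecaster expected the methoxy group to feed electron density into C6, a mistaken premise, since that group donates towards the far carbon and it is the ketene oxygen on C9 that makes C6 nucleophilic. The forecaster reasoned from that premise that C6 should attack the electrophilic carbon C4. That attack was thought to push electron density onto O8 and to leave C9 as a cationic centre. The forecaster expected O8 to close onto C9 only then, so C6-C4 should change first and C9-O8 should trail. The forecaster pictured a flat region that would come behind the transition state, and it reasoned that the path would run in two stages. The forecaster judged that the transition state would sit near the middle of the path. The forecaster reasoned that the match between the two ketenes would keep the barrier from being high, and that the loss of ketene conjugation would keep it from being trivial.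

What has to be known to test all this? The height of the barrier, the place of its top, and the course of the two new bonds along the path. Two conventions come before any figure. What follows is electronic energy at B3LYP-D3(BJ)/def2-SVP in the gas phase wherever nothing else is named, with each barrier counted from the complex of the two partners. Charges are IAO charges and bond orders are Wiberg bond orders in the IAO basis.

The pairs to inspect are C6 with C4 and C9 with O8. 25% into the stretch of the path in which the bonds change, the electronic energy at B3LYP-D3(BJ)/def2-SVP in the gas phase stands at 15.9 kcal/mol above the complex of the two partners; C6-C4 is 2.07 Å long (bond order 0.28), C9-O8 is 2.46 Å long (0.09).

Where, then, is the summit, and what does it cost? The transition state comes at 32% of the stretch of the path in which the bonds change. Its height in the calculation comes out as a 16.8 kcal/mol barrier in electronic energy above the complex of the two partners at B3LYP-D3(BJ)/def2-SVP in the gas phase. Beside it stands a 17.3 kcal/mol barrier in electronic energy above the complex of the two partners at ωB97M-V/def2-TZVP//B3LYP-D3(BJ)/def2-SVP in the gas phase. The blind forecast of 20.0 kcal/mol for the barrier in electronic energy above the complex of the two partners at B3LYP-D3(BJ)/def2-SVP in the gas phase was 3.2 kcal/mol too high.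

A height says nothing yet about what kind of structure stands at the summit, and that needs asking separately. On the place of that summit, the blind forecast that the transition state would be central does not hold: judged by how far the bond changes have come, the transition state is early.

Which of the two new bonds has moved further at that point? At the transition state, C6-C4 is further along than C9-O8. One position on the path is a single snapshot, so the sceptical question concerns the whole course of each bond. Where does each one reach its midpoint? C6-C4 reaches half of its change at 37% of the stretch of the path in which the bonds change, and C9-O8 reaches half of its change at 66% of that stretch. Now the sequence. The blind forecast that C6-C4 would change before C9-O8 along the path holds: along the path C9-O8 lags behind C6-C4.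

And how many stages does the path have? The forecast that the path would run in two stages does not hold: along the path the bonds change in one stage.

Further along, what lengths and bond orders do C6-C4 and C9-O8 reach? 99% into the stretch of the path in which the bonds change, the electronic energy at B3LYP-D3(BJ)/def2-SVP in the gas phase stands at 22.0 kcal/mol below the complex of the two partners; C6-C4 is 1.52 Å long (bond order 0.93), C9-O8 is 1.44 Å long (0.92). The point at 99% of that stretch is not the path's end: its energy stands 12.1 kcal/mol above the minimum at the product end of the path. The calculation finds a reaction energy of -34.1 kcal/mol in electronic energy between the minima at the two ends of the path at B3LYP-D3(BJ)/def2-SVP in the gas phase.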